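As drawn, the case is the pairing `Br[C:4]([CH:6]=[CH2:2])=[CH2:9].FC[CH:3]=[O:8]>>FC[C@@H:3]1[CH2:2][CH:6]=[C:4](Br)[CH2:9][O:8]1`, in which the diene `[CH2:2]=[CH:6][C:4](=[CH2:9])Br` meets the aldehyde `[O:8]=[CH:3]CF`. Bromine sits on C4, a fluoromethyl group sits on the carbonyl carbon C3, and the diene ends C2 and C9 carry hydrogen alone. Two bonds form, C2-C3 and C9-O8, and the reacting atoms make a ring of six atoms in an exo transition state. In the drawn structures C6-C4 rises to a double bond, while C2-C6, C4-C9 and C3-O8 each drop to a single bond. The product is `FC[C@@H]1CC=C(Br)CO1`.

The second member, `[CH2:2]=[CH:6][C:4](=[CH2:9])C=O`, carries a formyl group on C4 in place of the bromine and meets the same aldehyde, giving `O=C[C:4]1=[CH:6][CH2:2][C@H:3](CF)[O:8][CH2:9]1`. The varied group stands on an atom that forms no new bond to the partner. That atom is joined directly to C9, one end of the new carbon-oxygen bond, and through C6 to C2, one end of the new carbon-carbon bond.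

The forecaster reasoned that the carbonyl partner would be electron-poor and that the reaction would run on the diene passing electron density into it. It thought the bromine would leave the diene roughly neutral and still willing to donate. The formyl group was expected to drain density from the diene ends and to hold the starting diene in a conjugation that the forecaster mistakenly thought would be given up on the way to the ring; in fact the formyl group stays conjugated, with the new C6-C4 double bond. The forecaster judged that a formyl group on C4 would also suit the approach of oxygen to C9 and would recover part of that supposed loss. The forecaster concluded that the bromo member would have the lower barrier and that this recovery would keep the gap from being large.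

The setting, unless another is named: electronic energy, ωB97M-V/def2-TZVP//B3LYP-D3(BJ)/def2-SVP, the gas phase, with a barrier measured from the separated molecules. On the ordering of the two barriers, the blind forecast that the bromo member would have the lower barrier does not hold: the barrier in electronic energy above the separated molecules at ωB97M-V/def2-TZVP//B3LYP-D3(BJ)/def2-SVP in the gas phase for the formyl member, 20.9 kcal/mol, is lower than that for the bromo member, 25.3 kcal/mol. The blind forecast of 2.5 kcal/mol for the gap by which the bromo member would lie below the other, both barriers taken in electronic energy above the separated molecules at ωB97M-V/def2-TZVP//B3LYP-D3(BJ)/def2-SVP in the gas phase, came out 6.9 kcal/mol too large. In the calculation, the barrier in electronic energy above the separated molecules at ωB97M-V/def2-TZVP//B3LYP-D3(BJ)/def2-SVP in the gas phase of the formyl member lies 4.4 kcal/mol below that of the bromo member.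

The transition states can now be taken one bond at a time. The varied group stands beside C9. The next bond to ask about is C9-O8. C9-O8 at the transition state of the bromo member, 2.04 Å, is longer than that bond at the transition state of the formyl member, 1.99 Å. Then comes C2-C3, at the other end of the diene, where the optimised structures have a C2-C3 distance of 2.07 Å at the transition state of the bromo member and a C2-C3 distance of 2.10 Å at the transition state of the formyl member.

From the bonds the discussion turns to the atoms. Bond orders are Wiberg bond orders in the IAO basis and charges are IAO charges, at B3LYP-D3(BJ)/def2-SVP. The two members are about the same in the charge on C2, the charge on C3 and the charge on O8, all at the transition state. Beside the varied group, the saddle points have C9 with a charge of -0.13 e at the transition state of the bromo member and C9 with a charge of -0.11 e at the transition state of the formyl member.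

Placed along the path, the transition state of the bromo member is central, and the transition state of the formyl member is early. As for where the step ends, the reaction energy in electronic energy between the separate, relaxed molecules of the two sides at ωB97M-V/def2-TZVP//B3LYP-D3(BJ)/def2-SVP in the gas phase for the bromo member, -30.8 kcal/mol, is higher than that for the formyl member, -33.8 kcal/mol. Back at the barriers, the barrier in electronic energy above the separated molecules at B3LYP-D3(BJ)/def2-SVP in the gas phase for the formyl member, 14.9 kcal/mol, is lower than that for the bromo member, 19.2 kcal/mol.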